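I have this step drawn as `CC[C:5](=[O:4])/[CH:8]=[C:9](/C)[O:2][C:3](=O)SC>>CC/[C:5]([O:4][C:3](=O)SC)=[CH:8]/[C:9](C)=[O:2]`: how far does its barrier depend on the way it is calculated, and what should I allow for on a next step of the same kind?

Let us start with the bonds: O4-C3 has to form and O2-C3 has to break. As drawn, from left to right, this step is a 1,5-shift of an acyl group between the two oxygens of an enol ester of a 1,3-dicarbonyl compound.

Now take the reactant, `CC[C:5](=[O:4])/[CH:8]=[C:9](/C)[O:2][C:3](=O)SC`, atom by atom. C5 is a ketone carbon: it carries O4 through a double bond, an ethyl group and C8. C8 bears one hydrogen and is joined to C9 by a double bond. C9 carries a methyl group and O2. O2 is the ester oxygen, and it links C9 to C3.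

C3 is the carbon of the group that shifts. It bears a doubly bonded oxygen and a sulfur atom, and that sulfur carries a methyl group. The oxygen has no label, and it stays on C3 as drawn on both sides. The sulfur and its methyl group stay on C3 as well. The ethyl group on C5 and the methyl group on C9 also keep their bonds.

The chain between the two oxygens has to change too. C5-C8 rises to a double bond, and C8-C9 drops to a single bond. O4-C5 drops to a single bond, and C9-O2 rises to a double bond.

In the product, `CC/[C:5](=[CH:8]/[C:9](C)=[O:2])[O:4][C:3](=O)SC`, O4 is the ester oxygen that links C5 to C3, and O2 is the ketone oxygen on C9. The ketone now stands at the end of the chain that bears the methyl group, and the enol ester stands at the end that bears the ethyl group.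

The geometries come from B3LYP-D3(BJ)/def2-SVP; the barriers, electronic energies in the gas phase, count from the reactant at its lowest located minimum. Between M06-2X/def2-TZVP and ωB97M-V/def2-TZVP this step's barrier moves by -2.7 kcal/mol: from 21.8 kcal/mol to 19.1 kcal/mol. For that change the class's median is -2.1 kcal/mol over 160 steps computed alike; eight of ten lie between -2.6 kcal/mol and -1.7 kcal/mol; this step lies under the lower end of that span. In eight of ten or more of these steps the class's median, added to the barrier at M06-2X/def2-TZVP, gave the barrier at ωB97M-V/def2-TZVP to within 0.5 kcal/mol: on a next step of the class computed alike allow for that much. This step's own sum, 19.7 kcal/mol, misses its barrier at ωB97M-V/def2-TZVP by 0.6 kcal/mol: more than the allowance.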